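What could the forecaster see, and what not? It saw the structures and the bonds that change, and it saw no number of the calculation. The reaction as drawn is `O=C1CC[N+:4](=[CH2:1])[N-:7]1.C[C:2]#[C:9]c1ccco1>>C[C:2]1=[C:9](c2ccco2)[N:7]2C(=O)CC[N:4]2[CH2:1]1`.

As drawn, from left to right, this step is a 1,3-dipolar cycloaddition of an azomethine imine to an alkyne.

Partner A is `[CH2:1]=[N+:4]1CCC(=O)[N-:7]1`, which bears C1, N4 and N7, and partner B is `C[C:2]#[C:9]c1ccco1`, which bears C2 and C9. What can be read off the drawing? In partner A the methylene carbon C1 is double-bonded to the positively charged N4, and N7 carries the negative charge next to the ring carbonyl. In partner B a triple bond joins C2, which bears a methyl group, to C9, which bears the furyl ring. The new bonds are C1-C2 and N7-C9.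

The forecaster reasoned that C1 was the electrophilic, iminium-like end of the dipole. It reasoned that attack at C2 would meet little resistance and that charge building on C9 could spread into the furyl ring. C1-C2 should on that account be the shorter forming bond. N7-C9 was expected to be the longer of the two, since the carbonyl would temper N7 and the furyl group on C9 would stand in the way. For the barrier, the forecaster argued that an alkyne should be a less willing partner than a strained or activated alkene, and that its two substituents should raise the cost. The forecaster pictured both forming bonds still beyond bonding distance with the alkyne already bending. The transition state should then stand midway along the path, a central one.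

What has to be established before anything else? There must be a saddle point linking the two ends. The calculation locates one with a single imaginary frequency of 357i cm-1, and the path runs in one stage.

What length does C1-C2 have there? The optimised structure has C1-C2 at 2.09 Å at the transition state, and the forecast of 2.20 Å for C1-C2 came out 0.11 Å too long, which counts as a hit. And what of N7-C9, the bond on the furyl side? The same structure has N7-C9 at 2.53 Å, and the forecast of 2.35 Å for N7-C9 came out 0.18 Å too short.

Lengths alone leave open how far each bond has come, so a measure of bonding is needed. Here charges are IAO charges and bond orders are Wiberg bond orders in the IAO basis, at B3LYP-D3(BJ)/def2-SVP. The saddle point carries a C1-C2 bond order of 0.38 at the transition state and an N7-C9 bond order of 0.18. C1-C2 has made 38% of its change in bond order, and N7-C9 has made 18% of its change in bond order. On average the two forming bonds stand at 28% of their change in bond order. The blind forecast that the transition state would be central does not hold: the transition state is early. The imaginary mode offers a second measure of the pair: of the stretching of the two forming bonds in the imaginary mode, C1-C2 makes up 87%.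

What does it cost to reach this point? Before any energy is quoted, its terms need fixing: what follows is electronic energy at ωB97M-V/def2-TZVP on geometries from B3LYP-D3(BJ)/def2-SVP in the gas phase, with each barrier counted from the complex of the two partners, wherever nothing else is named. Bending each partner into its saddle-point shape is one part of the bill. The electronic distortion energy of partner B at B3LYP-D3(BJ)/def2-SVP in the gas phase, 12.8 kcal/mol, is larger than that of partner A, 11.2 kcal/mol. What stands against that bill? The calculation puts an electronic interaction energy of -18.0 kcal/mol between the two distorted partners at the transition state at B3LYP-D3(BJ)/def2-SVP in the gas phase on the other side. Which pair of frontier orbitals is the closer one? The gap from the HOMO of partner B to the LUMO of partner A at B3LYP-D3(BJ)/def2-SVP, 4.2 eV, is smaller than the gap from the HOMO of partner A to the LUMO of partner B at B3LYP-D3(BJ)/def2-SVP, 5.6 eV. And where does the path end? The step has a reaction energy of -48.1 kcal/mol between the minima at the two ends of the path, in electronic energy at ωB97M-V/def2-TZVP//B3LYP-D3(BJ)/def2-SVP in the gas phase.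

There remains the height itself, and a sceptic asks how much of it rests on the choice of method. On the geometries optimised at B3LYP-D3(BJ)/def2-SVP, the saddle point's and those of the minima on both sides, the barrier in electronic energy above the complex of the two partners in the gas phase comes to 15.8 kcal/mol at B3LYP-D3(BJ)/def2-SVP, 15.6 kcal/mol at B3LYP/6-31G(d), 15.0 kcal/mol at B3LYP-D3(BJ)/6-31G(d), 20.4 kcal/mol at M06-2X/6-311+G(d,p) and 20.2 kcal/mol at ωB97M-V/def2-TZVP. The blind forecast of 18.0 kcal/mol for the barrier in electronic energy above the complex of the two partners at ωB97M-V/def2-TZVP//B3LYP-D3(BJ)/def2-SVP in the gas phase came out 2.2 kcal/mol too low.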